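`[H]/N=[C:7]1\[O:6][CH2:3][CH2:8]1`

A: Two ring bonds have to go. C8-C3 breaks and C7-O6 breaks. Nothing new forms between atoms that were apart.

B: Show me the ring you start from.

A: `[H]/N=[C:7]1\[O:6][CH2:3][CH2:8]1`. Four ring members: C7, O6, C3 and C8, with the imine nitrogen outside the ring on C7.

B: And what is left once the two bonds are gone?

A: Two fragments, `[O:6]=[CH2:3]` and `N=[C:7]=[CH2:8]`. O6 stays with C3, C8 stays with C7. In the drawings C3-O6 rises to a double bond, and C7-C8 rises to a double bond as well.

B: So the whole step is `[H]/N=[C:7]1\[O:6][CH2:3][CH2:8]1>>[O:6]=[CH2:3].N=[C:7]=[CH2:8]`. What do the reacting atoms look like at the saddle point?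

A: They form a ring of four atoms there, the same four labels.

B: Where were the structures optimised?

A: The saddle point and the minima on both sides were all optimised at B3LYP-D3(BJ)/def2-SVP in the gas phase. Every other level is a single point on those geometries.

B: Then my questions are these. How high is the barrier at the level of the optimisation? What do the other levels give for it? By how much does each one move it?

A: A convention before any energy: unless something else is named, an energy here is an electronic energy at B3LYP-D3(BJ)/def2-SVP in the gas phase, and a barrier is counted from the minimum at the reactant end of the path.

B: Fine. The barriers, then.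

A: The calculation gives them side by side: on the geometries optimised at B3LYP-D3(BJ)/def2-SVP, the saddle point's and those of the minima on both sides, the barrier in electronic energy above the minimum at the reactant end of the path in the gas phase comes to 63.7 kcal/mol at B3LYP-D3(BJ)/def2-SVP, 64.1 kcal/mol at B3LYP/def2-SVP and 66.0 kcal/mol at ωB97M-V/def2-TZVP.

B: Is the cleavage paid back at the product end?

A: At the geometry's own level the calculation gives a 26.1 kcal/mol reaction energy in electronic energy between the minima at the two ends of the path at B3LYP-D3(BJ)/def2-SVP in the gas phase. The next level in the same order gives a 26.0 kcal/mol reaction energy in electronic energy between the minima at the two ends of the path at B3LYP/def2-SVP//B3LYP-D3(BJ)/def2-SVP in the gas phase. The third gives a 28.8 kcal/mol reaction energy in electronic energy between the minima at the two ends of the path at ωB97M-V/def2-TZVP//B3LYP-D3(BJ)/def2-SVP in the gas phase.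

B: Now the shifts of the barrier against the geometry's own level, in that order of levels.

A: For the level without the added term, going from B3LYP-D3(BJ)/def2-SVP to B3LYP/def2-SVP//B3LYP-D3(BJ)/def2-SVP, in electronic energy in the gas phase, moves the barrier, counted from the minimum at the reactant end of the path, by 0.4 kcal/mol, which counts as about the same.

B: And the remaining level?

A: There, going from B3LYP-D3(BJ)/def2-SVP to ωB97M-V/def2-TZVP//B3LYP-D3(BJ)/def2-SVP, in electronic energy in the gas phase, raises the barrier, counted from the minimum at the reactant end of the path, by 2.2 kcal/mol.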